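I start from the drawing: `CC[C@@H:1](C)[CH2:7][N+:4](C)(C)[CH2-:9]>>C[N:4](C)[CH3:9].CC[C:1](C)=[CH2:7]`. N4 carries the formal positive charge. It holds two methyl groups, C7 and C9. C9 is a methylene carbon with the formal negative charge. C7 is a methylene carbon joined to C1. C1 bears H1, a methyl group and an ethyl group. Reading across the arrow, I see one bond that forms, H1-C9, and two that break, H1-C1 and C7-N4. C1-C7 rises to a double bond.

As drawn, from left to right, this step is an alpha',beta elimination of a free ammonium ylide over five centres, the ylide carbon taking the beta hydrogen, giving an alkene and a tertiary amine.

So one saddle point stands between these two ends. How high is it? What happens to that height when I change the kind of energy? And what happens when I change the level or the medium?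

I need a reference before I quote anything. Energies are given in electronic energy at ωB97M-V/def2-TZVP//B3LYP-D3(BJ)/def2-SVP in the gas phase and a barrier is counted from the reactant at its lowest located minimum, unless something else is named. For this saddle point, the calculation gives a barrier that comes to 14.6 kcal/mol above the reactant at its lowest located minimum, in electronic energy at ωB97M-V/def2-TZVP//B3LYP-D3(BJ)/def2-SVP in the gas phase.

Now I go through the kinds of energy. Zero-point energy comes in, and I have a barrier that comes to 12.9 kcal/mol above the reactant at its lowest located minimum, in electronic energy with zero-point energy at ωB97M-V/def2-TZVP//B3LYP-D3(BJ)/def2-SVP in the gas phase. Moving on to enthalpy, I have a barrier that comes to 12.9 kcal/mol above the reactant at its lowest located minimum, in enthalpy at ωB97M-V/def2-TZVP//B3LYP-D3(BJ)/def2-SVP in the gas phase.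

The free energy of activation is the Gibbs free energy of the transition state minus that of the reactant, both taken at a chosen standard state. Here I have a barrier that comes to 12.6 kcal/mol above the reactant at its lowest located minimum, in free energy (harmonic, 1 atm) at ωB97M-V/def2-TZVP//B3LYP-D3(BJ)/def2-SVP in the gas phase. The level of the geometry offers the same comparison. Going from electronic energy to free energy (harmonic, 1 atm) at B3LYP-D3(BJ)/def2-SVP in the gas phase lowers the barrier, counted from the reactant at its lowest located minimum, by 2.0 kcal/mol.

I switch the treatment of the low modes and have a barrier that comes to 12.8 kcal/mol above the reactant at its lowest located minimum, in free energy (low modes after Grimme, 1 atm) at ωB97M-V/def2-TZVP//B3LYP-D3(BJ)/def2-SVP in the gas phase. Then I switch the standard state. The harmonic route gives a barrier that comes to 12.6 kcal/mol above the reactant at its lowest located minimum, in free energy (harmonic, 1 M) at ωB97M-V/def2-TZVP//B3LYP-D3(BJ)/def2-SVP in the gas phase. The other route gives a barrier that comes to 12.8 kcal/mol above the reactant at its lowest located minimum, in free energy (low modes after Grimme, 1 M) at ωB97M-V/def2-TZVP//B3LYP-D3(BJ)/def2-SVP in the gas phase.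

Now the level. I hold the structures fixed and change only the method. Level after level on the same structures (the saddle point and the minima on both sides, from B3LYP-D3(BJ)/def2-SVP), the barrier in electronic energy above the reactant at its lowest located minimum in the gas phase reads 5.6 kcal/mol at B3LYP-D3(BJ)/def2-SVP, 5.8 kcal/mol at B3LYP/6-31G(d), 6.8 kcal/mol at B3LYP-D3(BJ)/def2-TZVP, 12.3 kcal/mol at ωB97X-D/def2-TZVP and 14.6 kcal/mol at ωB97M-V/def2-TZVP.

I compare these one at a time against the level of the geometry. With B3LYP-D3(BJ)/def2-SVP as the reference, B3LYP/6-31G(d)//B3LYP-D3(BJ)/def2-SVP moves the barrier, counted from the reactant at its lowest located minimum, by no more than 0.2 kcal/mol, in electronic energy in the gas phase: the two values count as about the same. Next, with B3LYP-D3(BJ)/def2-SVP as the reference, B3LYP-D3(BJ)/def2-TZVP//B3LYP-D3(BJ)/def2-SVP gives a barrier, counted from the reactant at its lowest located minimum, that is 1.2 kcal/mol higher, in electronic energy in the gas phase. Then, with B3LYP-D3(BJ)/def2-SVP as the reference, ωB97X-D/def2-TZVP//B3LYP-D3(BJ)/def2-SVP gives a barrier, counted from the reactant at its lowest located minimum, that is 6.7 kcal/mol higher, in electronic energy in the gas phase.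

The medium comes last. I take one solvent with its two models. At B3LYP-D3(BJ)/def2-SVP, in electronic energy, a conductor-like polarizable continuum model of acetonitrile in place of the gas phase raises the barrier, counted from the reactant at its lowest located minimum, by 5.8 kcal/mol. The second model comes next. At B3LYP-D3(BJ)/def2-SVP, in electronic energy, the SMD (solvation model based on density) continuum model of acetonitrile in place of the gas phase raises the barrier, counted from the reactant at its lowest located minimum, by 7.2 kcal/mol. I turn to the other solvent. At B3LYP-D3(BJ)/def2-SVP, in electronic energy, a conductor-like polarizable continuum model of toluene in place of the gas phase raises the barrier, counted from the reactant at its lowest located minimum, by 3.1 kcal/mol. Again the second model comes next. At B3LYP-D3(BJ)/def2-SVP, in electronic energy, the SMD (solvation model based on density) continuum model of toluene in place of the gas phase raises the barrier, counted from the reactant at its lowest located minimum, by 3.0 kcal/mol.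

Where does the step lead? The step has a -44.9 kcal/mol reaction energy between the minima at the two ends of the path, in electronic energy at ωB97M-V/def2-TZVP//B3LYP-D3(BJ)/def2-SVP in the gas phase. It also has a -50.2 kcal/mol reaction energy between the minima at the two ends of the path, in electronic energy at B3LYP-D3(BJ)/def2-SVP in the gas phase.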